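Two bonds have to be made in `C[N:9]=[N+:8]=[N-:1].Fc1cccc([C:7]#[CH:3])c1>>C[n:9]1[n:8][n:1][cH:3][c:7]1-c1cccc(F)c1`: N9-C7 and N1-C3. On the left stand two separate molecules, `CN=[N+]=[N-]` and `C#Cc1cccc(F)c1`; on the right stands one, `Cn1nncc1-c1cccc(F)c1`. As drawn, from left to right, this step is a 1,3-dipolar cycloaddition of an azide to an alkyne.

The nitrogen chain of the azide runs from N9, which carries the methyl group, through N8, with its formal positive charge, to the terminal N1, with its formal negative charge. The alkyne offers two carbons: C7, which carries the benzene ring with its fluorine in the meta position, and C3, which carries a hydrogen. The new bonds join N9 to C7 and N1 to C3, so the three nitrogens and the two alkyne carbons close a ring of five atoms. In that ring, as drawn, the methyl group stands on N9, the fluorinated benzene ring stands on the neighbouring C7, and C3 keeps its hydrogen beside N1. No bond is drawn as breaking: N9-N8, N8-N1 and C7-C3 all remain between the same atoms and become bonds of the new ring. The formal charges on N8 and N1 are gone on the right.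

What the drawing leaves open is the path between the two sides: where its transition state lies, how high that point stands and how far the new bonds have come there. Two conventions apply to all that comes. The level is B3LYP-D3(BJ)/def2-SVP in the gas phase, the energies are given in electronic energy and a barrier is counted from the complex of the two partners, unless something else is named. The bond orders are of Wiberg's kind, in the IAO basis and the charges are IAO charges.

The pairs to look at along the path are N9 with C7 and N1 with C3. For these atoms, once 4% of the stretch of the path in which the bonds change lies behind, the electronic energy at B3LYP-D3(BJ)/def2-SVP in the gas phase has come to 13.3 kcal/mol above the complex of the two partners; N9-C7 measures 2.47 Å (bond order 0.07), N1-C3 measures 2.45 Å (0.09).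

Where does the transition state lie? The transition state is reached at 29% of the stretch of the path in which the bonds change. How high does it stand? The calculation finds a barrier of 19.3 kcal/mol at B3LYP-D3(BJ)/def2-SVP in the gas phase, in electronic energy, above the complex of the two partners. Beside it stands a barrier of 23.3 kcal/mol at ωB97M-V/def2-TZVP//B3LYP-D3(BJ)/def2-SVP in the gas phase, in electronic energy, above the complex of the two partners. How far have the two forming bonds come at that point? Early or late is judged here by the bond orders: on average the two forming bonds have come 22% of their way at the transition state (early under 40%, late over 60%), which makes it early; the place on the way, in per cent of the stretch, is a second measure. The path has a single stage.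

Past the transition state, N9, C7, N1 and C3 are again the atoms to look at: once 75% of the stretch of the path in which the bonds change lies behind, the electronic energy at B3LYP-D3(BJ)/def2-SVP in the gas phase has come to 21.7 kcal/mol below the complex of the two partners; N9-C7 measures 1.77 Å (bond order 0.85), N1-C3 measures 1.56 Å (1.06). From the point at 75% of that stretch the energy has 46.4 kcal/mol yet to fall to the minimum at the product end of the path. The step comes out with a reaction energy of -68.1 kcal/mol at B3LYP-D3(BJ)/def2-SVP in the gas phase, in electronic energy, between the minima at the two ends of the path.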